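Bonds to track in `CN(C)C(=O)C[CH2:7][N+:8]#[C-:2]>>CN(C)C(=O)C[CH2:7][C:2]#[N:8]`: C7-C2 forms and C7-N8 breaks, and those are the two changes.

The step drawn here, read from left to right, is a rearrangement of an isocyanide to a nitrile.

Start with the reactant, `[C-:2]#[N+:8][CH2:7]CC(=O)N(C)C`, and read it from the amide end. A nitrogen carrying two methyl groups is bonded to a carbonyl carbon; together these make up the dimethylamide group. Next comes an unlabelled methylene, then the methylene C7, then N8, and C2 closes the chain. There is no ring anywhere in the molecule. The dimethylamide group and the unlabelled methylene carry no labels, and none of their bonds is on the list of changes.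

Now the reacting atoms, three in a row: C7, N8, C2. C7 bears two hydrogens, the unlabelled methylene and N8. N8 has two neighbours, C7 and C2, and bears a formal plus charge. C2 bears a formal minus charge, carries no hydrogen, and has N8 as its one neighbour. A triple bond joins N8 and C2.

No atom enters or leaves, so reactant and product are isomers. In the nitrile, `CN(C)C(=O)C[CH2:7][C:2]#[N:8]`, the new bond is C7-C2. C7 now bears C2 where it bore N8, C2 has C7 and N8 as its neighbours, and N8 stands at the chain end with C2 as its one neighbour. The link between C2 and N8 is drawn triple on both sides, and the product shows no formal charges.

Gas phase, electronic energies, barriers from the reactant at its lowest located minimum; the geometries come from B3LYP-D3(BJ)/def2-SVP.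

The barrier of this step: 43.7 kcal/mol at B3LYP-D3(BJ)/def2-SVP; 40.2 kcal/mol at B3LYP-D3(BJ)/def2-TZVP; the move, -3.5 kcal/mol.

Over 192 steps of the class, computed alike, that change has a median of -2.8 kcal/mol; its middle eight tenths run from -3.4 kcal/mol to -2.5 kcal/mol: this step lies under the lower end of that span.

What to allow for on a next step of this class computed alike: 0.6 kcal/mol around the barrier at B3LYP-D3(BJ)/def2-SVP with the class's median added, as in eight of ten or more of these steps.

Tried on this step: 40.9 kcal/mol expected, 40.2 kcal/mol found at B3LYP-D3(BJ)/def2-TZVP: off by 0.7 kcal/mol, outside the allowance.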